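`COC(=O)CC(=O)[N:3]1[CH:8]=[CH:7][CH2:1]1`

A: The bonds at stake are N3-C1, N3-C8, C7-C1 and C8-C7, in `COC(=O)CC(=O)[N:3]1[CH:8]=[CH:7][CH2:1]1>>COC(=O)CC(=O)/[N:3]=[CH:8]/[CH:7]=[CH2:1]`.

B: What has to happen to each of them?

A: N3-C1 breaks. N3-C8 rises to a double bond, C7-C1 rises to a double bond, and C8-C7 drops to a single bond. As drawn, from left to right, this step is a ring opening of N-acyl-2-azetines to N-acyl-1-azadienes.

B: And what sits on the reacting atoms?

A: The drawn reactant holds a four-membered ring. N3 carries the acyl chain: a carbonyl, a methylene and a methyl ester group. C1 is the ring's methylene end, bonded to N3 and C7, while C8 and C7 share the ring's double bond.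

B: How far has N3-C1 stretched at the saddle point?

A: By bond order is meant the Wiberg bond order in the IAO basis, by charge the IAO charge, at B3LYP-D3(BJ)/def2-SVP. The optimised structures have an N3-C1 distance of 1.49 Å at the reactant end of the path and an N3-C1 distance of 2.06 Å at the transition state. N3-C1 has made 48% of its change in bond order, with an N3-C1 bond order of 0.55.

B: What about the three bonds that take up the new arrangement?

A: The same saddle point has an N3-C8 bond order of 1.34, a C7-C1 bond order of 1.31 and a C8-C7 bond order of 1.55.

B: Where does that structure lie between reactant and product, and is there an intermediate on the way?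

A: The transition state is central, and the path runs in one stage.

B: Which end of the breaking bond takes up electrons?

A: The calculation has N3 with a charge of -0.16 e at the reactant end of the path and N3 with a charge of -0.28 e at the transition state. At the carbon end it has C1 with a charge of -0.13 e at the reactant end of the path and C1 with a charge of -0.10 e at the transition state.

B: How high is the climb, and where does the step end?

A: Here the level is M06-2X/def2-TZVP//B3LYP-D3(BJ)/def2-SVP in the gas phase, energies are told in free energy (low modes after Grimme, 1 atm) and a barrier is measured from the reactant at its lowest located minimum, save where something else is named. The ring opening faces a barrier that comes to 35.4 kcal/mol in free energy (low modes after Grimme, 1 atm) above the reactant at its lowest located minimum at M06-2X/def2-TZVP//B3LYP-D3(BJ)/def2-SVP in the gas phase. The path ends with a reaction energy of -13.6 kcal/mol in free energy (low modes after Grimme, 1 atm) between the reactant and the product, each at its lowest located minimum at M06-2X/def2-TZVP//B3LYP-D3(BJ)/def2-SVP in the gas phase.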